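`c1([NH2:3])[cH:4][o:2][cH:6][cH:7]1>>C1([CH:7]=[CH:6][O-:2])=[CH:4][NH2+:3]1` is the reaction as drawn. Which of the two bonds at C4, the one that opens the ring or the one that closes a new ring, has come further at the transition state?

The reactant `c1([NH2:3])[cH:4][o:2][cH:6][cH:7]1` is a furan, a five-membered ring with one oxygen, O2, and four carbons. An amino group, N3, stands on the unlabelled ring carbon. That carbon lies between C4 and C7. C4 is bonded to O2 on its other side, and O2 is bonded to C6, which is bonded to C7 and completes the ring. In the product `C1([CH:7]=[CH:6][O-:2])=[CH:4][NH2+:3]1` the nitrogen is bonded to C4 as well as to its original carbon, so a three-membered ring of N3, C4 and the unlabelled carbon is drawn, with a double bond between the two carbons and a formal positive charge on nitrogen, which keeps both hydrogens. The oxygen is drawn with a formal negative charge at the end of a two-carbon chain, C6 and C7, that hangs on the small ring. Read forward from the drawing, N3-C4 forms and C4-O2 breaks. The place where the furan ring opens is the carbon next to the amino-bearing carbon.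

In the order reactant end of the path, transition state, product end, the bonds that change have these Wiberg orders (IAO basis, at B3LYP-D3(BJ)/def2-SVP): N3-C4 0.09, 0.50, 0.85; C4-O2 1.07, 0.17, 0.06; O2-C6 1.14, 1.70, 1.76; C6-C7 1.63, 1.20, 1.16. C4 is the atom common to the two bonds asked about, with the ring oxygen on one side and the nitrogen across the unlabelled carbon on the other; of the bonds that form or break, C4-O2, which breaks, has come furthest at the transition state, 89% of its change in bond order, and N3-C4, which forms, least, 54%. The motion across the saddle point involves the same pair of bonds: the transition state has a single imaginary frequency of 376i cm-1; of the stretching of the two forming and breaking bonds in that mode C4-O2 makes up the largest share, 58%.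

The drawing places formal charges on N3 and O2 only in the product. Where along the path do the atoms change in charge?

The IAO charges on the labelled atoms, at B3LYP-D3(BJ)/def2-SVP, in e, each at the reactant end of the path, at the transition state and at the product end: N3 -0.49, -0.39, -0.24; C4 -0.07, -0.16, -0.25; O2 -0.24, -0.44, -0.45; C6 0.03, 0.22, 0.23; C7 -0.24, -0.33, -0.36. O2 is the former ring oxygen, which remains bonded to C6 alone once the ring is open, and among the labelled atoms O2 has become more negative by 0.20 e on the way to the transition state, more than any other. C6 is its remaining neighbour, a carbon bearing one hydrogen and bonded to C7 on the chain side, and among the labelled atoms C6 has become more positive by 0.19 e on the way to the transition state, more than any other.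

What height does the path reach between the furan and the open, charge-separated form? For this step the calculation gives a barrier of 80.2 kcal/mol in electronic energy above the minimum at the reactant end of the path at ωB97M-V/def2-TZVP//B3LYP-D3(BJ)/def2-SVP in the gas phase.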